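`CCC[N+:7]([BH-:8](C)C)=[C:9](C)C`

Two bonds are at stake, H8-C9 and B8-H8, in the reaction as drawn: `CCC[N+:7]([BH-:8](C)C)=[C:9](C)C>>CCC[N:7]([B:8](C)C)[CH:9](C)C`. On the left, B8 carries H8 and two methyl groups, N7 carries a propyl group, and C9 carries two methyl groups and is drawn double to N7. On the right, the former H8 stands on C9: H8-C9 forms and B8-H8 breaks. C9-N7 drops to a single bond. The formal charges drawn on N7 and B8 are gone from the right-hand structure.

As drawn, from left to right, this step is a hydride shift from boron to carbon in the Lewis adduct of a borane and an imine. The step starts from the Lewis adduct of the borane and the imine, and the B-N bond stays; the saddle point and the path are computed here for that adduct alone, in the gas phase.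

How high is the saddle point between these two structures? And how far does that figure move with the kind of energy, the level of theory and the medium?

For what comes, unless something else is named, barriers are counted from the reactant at its lowest located minimum and given in electronic energy, in the gas phase, at ωB97M-V/def2-TZVP//B3LYP-D3(BJ)/def2-SVP. On that footing the calculation arrives at a barrier of 25.3 kcal/mol in electronic energy above the reactant at its lowest located minimum at ωB97M-V/def2-TZVP//B3LYP-D3(BJ)/def2-SVP in the gas phase.

The kinds of energy come next, one at a time. With the zero-point term included, the step has a barrier of 23.7 kcal/mol in electronic energy with zero-point energy above the reactant at its lowest located minimum at ωB97M-V/def2-TZVP//B3LYP-D3(BJ)/def2-SVP in the gas phase. Enthalpy brings a barrier of 23.4 kcal/mol in enthalpy above the reactant at its lowest located minimum at ωB97M-V/def2-TZVP//B3LYP-D3(BJ)/def2-SVP in the gas phase.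

The free energy of activation is the difference in Gibbs free energy between the saddle point and the reactant, the quantity that enters the rate constant in transition state theory.

For this step it appears as a barrier of 24.6 kcal/mol in free energy (harmonic, 1 atm) above the reactant at its lowest located minimum at ωB97M-V/def2-TZVP//B3LYP-D3(BJ)/def2-SVP in the gas phase. With the other standard state, the harmonic treatment has a barrier of 24.6 kcal/mol in free energy (harmonic, 1 M) above the reactant at its lowest located minimum at ωB97M-V/def2-TZVP//B3LYP-D3(BJ)/def2-SVP in the gas phase. A separate treatment of the low modes, on that same standard state, has a barrier of 24.2 kcal/mol in free energy (low modes after Grimme, 1 M) above the reactant at its lowest located minimum at ωB97M-V/def2-TZVP//B3LYP-D3(BJ)/def2-SVP in the gas phase.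

What of the level of theory, with the structures left untouched? With the saddle point and the minima on both sides kept as optimised at B3LYP-D3(BJ)/def2-SVP, the barrier in electronic energy above the reactant at its lowest located minimum in the gas phase comes to 25.4 kcal/mol at B3LYP-D3(BJ)/def2-SVP, 26.1 kcal/mol at M06-2X/6-311+G(d,p), 26.2 kcal/mol at M06-2X/def2-TZVP, 25.9 kcal/mol at ωB97X-D/6-311+G(d,p) and 25.3 kcal/mol at ωB97M-V/def2-TZVP.

The medium remains, here through two solvents. Going from the gas phase to the SMD (solvation model based on density) continuum model of toluene at B3LYP-D3(BJ)/def2-SVP, in electronic energy, raises the barrier, counted from the reactant at its lowest located minimum, by 2.0 kcal/mol. Going from the gas phase to the SMD (solvation model based on density) continuum model of acetonitrile at B3LYP-D3(BJ)/def2-SVP, in electronic energy, raises the barrier, counted from the reactant at its lowest located minimum, by 3.3 kcal/mol.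

Where does the path lead, once the former H8 stands on C9 and boron has lost it? The step has a reaction energy that comes to -30.7 kcal/mol in electronic energy between the minima at the two ends of the path at B3LYP-D3(BJ)/def2-SVP in the gas phase. The calculation also finds a reaction energy that comes to -30.6 kcal/mol in electronic energy between the minima at the two ends of the path at ωB97M-V/def2-TZVP//B3LYP-D3(BJ)/def2-SVP in the gas phase.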